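The case under discussion is a single step between two small molecules: `N#CC[C:3](CC#N)=[C:2]=O.CO[C:9]#[CH:6]>>CO[C:9]1=[CH:6][C:3](CC#N)(CC#N)[C:2]1=O`. C3, one end of the cumulated unit, carries two methylene arms, each ending in a cyano group, and is double-bonded to C2, which is in turn double-bonded to oxygen. Neither C3 nor C2 bears a hydrogen. In the other partner, `[CH:6]#[C:9]OC`, C9 carries a methoxy group through its oxygen, C6 carries a hydrogen, and a triple bond joins the two.

The drawing pairs the atoms: C3-C6 forms and C2-C9 forms, so C3 ends up as a ring carbon carrying both arms, and the carbonyl group on C2 stays in the ring. C3-C2 drops to a single bond. C9-C6, triple in the alkyne, stands double in the product, with the methoxy group still on C9. The drawn product `COC1=CC(CC#N)(CC#N)C1=O` holds a four-membered ring. The step drawn here, read from left to right, is a [2+2] cycloaddition of a ketene with an alkyne to a cyclobutenone.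

One saddle point stands between these partners and this product, yet its barrier can be quoted as several numbers, all correct. How high does it stand above the separated molecules? How high above the complex of the two partners? How far apart do levels of theory place it on the same geometries, and what does a continuum medium do to it?

Unless the sentence names something else, read every energy as electronic energy at ωB97M-V/def2-TZVP on geometries from B3LYP-D3(BJ)/def2-SVP in the gas phase and every barrier as measured from the separated molecules. For this step the calculation gives a barrier of 22.1 kcal/mol at ωB97M-V/def2-TZVP//B3LYP-D3(BJ)/def2-SVP in the gas phase, in electronic energy, above the separated molecules. The minimum at the reactant end of the path is a starting point of its own. From there the climb comes out as a barrier of 28.8 kcal/mol at ωB97M-V/def2-TZVP//B3LYP-D3(BJ)/def2-SVP in the gas phase, in electronic energy, above the complex of the two partners.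

The distance between the two zeros can also be taken at the level of the geometries. Counted from the complex of the two partners the barrier in electronic energy at B3LYP-D3(BJ)/def2-SVP in the gas phase is 9.0 kcal/mol higher than counted from the separated molecules. One caution: in a basis of this size each partner borrows the other's basis functions once the two are close, which lowers the complex and the transition state by a few kcal/mol against the separated molecules (basis-set superposition).

Next comes the level of theory, with the structures held still. Keeping the structures of the saddle point and of the minima on both sides as B3LYP-D3(BJ)/def2-SVP gave them, the barrier in electronic energy above the separated molecules in the gas phase is 15.1 kcal/mol at B3LYP-D3(BJ)/def2-SVP, 19.6 kcal/mol at M06-2X/6-31G(d), 23.8 kcal/mol at M06-2X/def2-TZVP, 12.5 kcal/mol at PBE0-D3(BJ)/def2-SVP and 22.1 kcal/mol at ωB97M-V/def2-TZVP. How far do the other levels stand from the level of the geometries? With B3LYP-D3(BJ)/def2-SVP as the reference, M06-2X/6-31G(d)//B3LYP-D3(BJ)/def2-SVP gives a barrier, counted from the separated molecules, that is 4.5 kcal/mol higher, in electronic energy in the gas phase. A second comparison changes the basis under that functional: with B3LYP-D3(BJ)/def2-SVP as the reference, M06-2X/def2-TZVP//B3LYP-D3(BJ)/def2-SVP gives a barrier, counted from the separated molecules, that is 8.7 kcal/mol higher, in electronic energy in the gas phase. A third comparison brings in another functional: with B3LYP-D3(BJ)/def2-SVP as the reference, PBE0-D3(BJ)/def2-SVP//B3LYP-D3(BJ)/def2-SVP gives a barrier, counted from the separated molecules, that is 2.6 kcal/mol lower, in electronic energy in the gas phase.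

Last comes the medium, with the level held at that of the geometries. At B3LYP-D3(BJ)/def2-SVP, in electronic energy, a conductor-like polarizable continuum model of acetonitrile in place of the gas phase raises the barrier, counted from the separated molecules, by 1.1 kcal/mol. A second treatment of the same solvent stands beside it. At B3LYP-D3(BJ)/def2-SVP, in electronic energy, the SMD (solvation model based on density) continuum model of acetonitrile in place of the gas phase moves the barrier, counted from the separated molecules, by 0.7 kcal/mol: the two values count as about the same. With the second solvent, at B3LYP-D3(BJ)/def2-SVP, in electronic energy, a conductor-like polarizable continuum model of toluene in place of the gas phase moves the barrier, counted from the separated molecules, by 0.6 kcal/mol: the two values count as about the same. In that same solvent, at B3LYP-D3(BJ)/def2-SVP, in electronic energy, the SMD (solvation model based on density) continuum model of toluene in place of the gas phase moves the barrier, counted from the separated molecules, by 0.0 kcal/mol: the two values count as about the same.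

Where does the step lead? The four-membered ring lies at the end of the path. The step has a reaction energy of -48.7 kcal/mol at B3LYP-D3(BJ)/def2-SVP in the gas phase, in electronic energy, between the minima at the two ends of the path. It also has a reaction energy of -48.9 kcal/mol at ωB97M-V/def2-TZVP//B3LYP-D3(BJ)/def2-SVP in the gas phase, in electronic energy, between the minima at the two ends of the path.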